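`c1ccc(-c2cn[c:7]([N:5]=[N+:4]=[N-:1])[n:3]c2)cc1>>c1ccc(-c2cn[c:7]3[n:5][n:4][n:1][n:3]3c2)cc1`

`CC(=O)c1cn[c:7]([N:5]=[N+:4]=[N-:1])[n:3]c1>>CC(=O)c1cn[c:7]2[n:5][n:4][n:1][n:3]2c1`

The pair shown is made of two reactions of a single class: from left to right as drawn, an azide-tetrazole ring closure each time.

One group is exchanged between the two structures: where the phenyl member has a phenyl group, the acetyl member has an acetyl group, joined to the ring through its carbonyl carbon. On the left-hand side of each reaction stands a pyrimidine with an azide chain on C7, the ring carbon between the two ring nitrogens, one of which is N3. The chain runs from N5, bonded to C7, through N4, which carries a formal positive charge, to the terminal atom N1, which carries a formal negative charge. On the right-hand side stands a single bicyclic molecule, a tetrazole ring fused to the six-membered ring, with both formal charges gone. The right-hand side has one bond that the left-hand side lacks, N3-N1, and this bond closes a five-membered ring of C7, N5, N4, N1 and N3. As drawn, neither member loses a bond. The two rings of the product share the atoms C7 and N3.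

The exchanged group stands on none of the atoms whose bonds change, and next to none of them. The carbon that bears it lies across the six-membered ring from C7, with one ring carbon between it and N3, on both sides of each reaction.

The four numbers rest on the structures optimised in the gas phase; right-hand side less left-hand side, taken between the reactant and the product, each at its lowest located minimum: that is either member's reaction energy; neither the kind of energy nor the level changes: each number is an electronic reaction energy at B3LYP-D3(BJ)/def2-SVP; lower means further towards the negative; at 1.0 kcal/mol or less apart, two reaction energies are too close to call.

Taken in the gas phase, the reaction energy is 6.1 kcal/mol in the phenyl member's case and 7.0 kcal/mol in the acetyl member's: a difference of 0.9 kcal/mol, too close to call.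

In a conductor-like polarizable continuum model of acetonitrile the reaction energy of the phenyl member is 0.0 kcal/mol and that of the acetyl member 1.4 kcal/mol: the phenyl member is lower in reaction energy by 1.4 kcal/mol.

The acetyl member's reaction energy less the phenyl member's equals the energy of an exchange on paper, in which the acetyl member's reaction runs forwards and the phenyl member's backwards.

As the medium changes, the phenyl member's reaction energy shifts by -6.1 kcal/mol, the acetyl member's by -5.6 kcal/mol: the difference goes from +0.9 kcal/mol to +1.4 kcal/mol, a change of 0.5 kcal/mol.

Within the class (217 counted pairs from 176 reactions), this change of medium shifts a reaction energy by 5.8 kcal/mol and the difference within a pair by 0.4 kcal/mol, median sizes; in eight pairs out of ten the difference changes by at most 0.7 kcal/mol; a lower member is named in the gas phase in 57 pairs; in the conductor-like model of acetonitrile that member stays lower in 43, gives way in none, and the call is too close in 14; this pair was itself counted.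

In the case of one more pair from this class, take the difference in the conductor-like model of acetonitrile to be its value in the gas phase: within 0.7 kcal/mol of that value eight times out of ten; of the 57 ranked pairs the ranking survives in 43; single reaction energies are shifted at least twice as much, 5.8 kcal/mol against 0.4 kcal/mol in the median; the accuracy of the continuum model is not what these counts test.

This pair: a change of 0.5 kcal/mol in the difference, within the 0.7 kcal/mol that covers eight pairs in ten; and a ranking is possible in the conductor-like model of acetonitrile (the phenyl member lower) but not in the gas phase.

How often such an estimate holds was counted on some computed cases of the class; for further cases it may hold less often.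

B3LYP-D3(BJ)/def2-SVP puts the gas-phase reaction energies too high: on the same geometries ωB97M-V/def2-TZVP gives +0.7 kcal/mol for the phenyl member and +1.9 kcal/mol for the acetyl member. In acetonitrile that makes -3.7 kcal/mol for the acetyl member, which is downhill, not uphill.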